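The reacting carbon of `[H]/N=C1/CC[CH2:8][O:7]1` is C8, a methylene carbon that bears H8a and H8b and is bonded to the ring oxygen O7; the reaction as drawn is `[H]/N=C1/CC[CH2:8][O:7]1>>[H][H].[H]/N=C1/CC[C-:8]=[O+:7]1`. The bonds that change in this step: a hydrogen-hydrogen bond forms, two carbon-hydrogen bonds break and a carbon-oxygen single bond becomes a double bond; the members of its class, steps that start from one molecule, drawn from two public data sets and recomputed here, share this pattern. The sorting looks at the changing bonds and at which of them share an atom, at nothing beyond in the molecule; the members hold up to 8 non-hydrogen atoms. The starting molecule is a five-membered ring of four carbons and one oxygen, with an exocyclic imine group on the carbon next to the oxygen. O7 links C8 to the ring carbon that carries this imine group, whose nitrogen bears one hydrogen. The remaining ring neighbour of C8 is a methylene carbon, and another methylene carbon joins that one to the imine carbon. As drawn, O7 and C8 carry no formal charge. Both departing hydrogens stand on the one carbon: C8-H8a and C8-H8b break and H8a-H8b forms, so they leave as one molecule of dihydrogen, `[H][H]`. C8-O7 rises to a double bond. What is new in `[H]/N=C1/CC[C-:8]=[O+:7]1` lies at the two reacting atoms: C8 now bears no hydrogen and a formal negative charge, and O7 bears a formal positive charge. These two formal charges sit on adjacent atoms, and the ring product as a whole is neutral. The two barriers are taken from the minimum at the reactant end of the path; one level serves throughout, B3LYP-D3(BJ)/def2-SVP, for geometries and harmonic frequencies too; free energies are for an ideal gas at 1 atm, 298.15 K; in this class one molecule passes through the saddle point. Three terms lead from the electronic barrier to the free energy of activation: zero-point energy, thermal enthalpy, and minus the temperature times the entropy, each as a change. This step's barrier goes from 90.0 kcal/mol in electronic energy to 83.0 kcal/mol in free energy: by -7.0 kcal/mol. A lone molecule gives up neither its translation nor much of its rotation on the way up, so the entropy term stays small: -0.2 kcal/mol. Among 64 steps of this class the correction runs from -7.2 kcal/mol to -6.1 kcal/mol in four cases of five, with -6.5 kcal/mol as its median; the step told here lies inside that range. The rule to carry over: electronic barrier less 6.5 kcal/mol gives the barrier in free energy, within 0.7 kcal/mol for at least four in five counted steps. Applied here the rule yields 83.5 kcal/mol, the calculation 83.0 kcal/mol; that leaves 0.5 kcal/mol, which is inside the margin.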